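The step as drawn is `c1(Cn2c[c:8](cn2)[Cl:9])ccc(cc1)CN.c1cccc[c:5]1[O-:1]>>c1(ccc(CN)cc1)Cn1c[c:8]([O:1][c:5]2ccccc2)cn1.[Cl-:9]`. The substrate carries a five-membered ring with two neighbouring nitrogen atoms. C8 is a carbon of that ring and holds Cl9; its two ring neighbours are carbons that each bear a hydrogen. One ring nitrogen carries a methylene link to a benzene ring, and that benzene ring has an aminomethyl group at the para position. The phenoxide has its formal negative charge on O1, and O1 sits on C5 of a plain benzene ring.

What happens here is an attack of an anion at an aromatic carbon that carries a halogen.

Two bonds at C8 are involved: the C8-O1 bond forms and the C8-Cl9 bond breaks. The products are chloride and an aryl ether. The aminomethyl group and the methylene link are drawn the same on both sides.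

That leaves some plain questions. How long are the two bonds at C8 in the transition state? How far has each one changed there? Which way does charge go between the two molecules? How high is the climb, and where does the step finish?

The transition state shows lengths of 1.75 Å for C8-O1 and 1.86 Å for C8-Cl9 in the transition structure. Set beside these, the computation returns C8-Cl9 measuring 1.73 Å at the start of the path and C8-O1 at 1.38 Å at the end of the path. To gauge the bonds, note that the charges and the Wiberg bond orders come from GFN2-xTB. The transition state has C8-O1 with a bond order of 0.48 in the transition state and C8-Cl9 with a bond order of 0.78. On the phenoxide side stands C5-O1 with a bond order of 1.23. As for the electrons, the phenoxide has given up charge at the transition state, and the substrate has taken up charge at the saddle point.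

Now the energies. Both energies and geometries stem from the neural network potential OrbMol v2. For the numbers that come next, the zero is the partners' complex, in gas-phase electronic energy, unless noted. The step costs a 47.2 kcal/mol barrier. Its overall balance is a -15.5 kcal/mol reaction energy, between the minima at either end, the products lying together as one complex. The path was traced from a single starting conformer. The potential stands in for ωB97M-V in def2-TZVPD. The energy of the saddle point was lowered by three tenths of a kcal/mol, a shift fitted to DFT on like steps.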